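In `N#[C:9][NH:6]O[CH:8]=[O:2]>>N#[C:9][O:2][C@H:8]1O[NH:6]1`, N6-C8 and C9-O2 are the bonds to be made and N6-C9 is the bond to be broken. The steps of one class all share one pattern of changing bonds between the same elements; in this step a carbon-nitrogen bond forms, a carbon-oxygen bond forms, a carbon-nitrogen bond breaks and a carbon-oxygen double bond becomes a single bond; the members are steps that start from one molecule, taken from two public data sets and computed anew. The class takes in which changing bonds share an atom and leaves out all else in a structure; in size the members go up to 9 non-hydrogen atoms. The reactant is an open chain with one formal bond between each neighbouring pair of its central atoms. Its cyano group, with C9 as the carbon, stands on N6. N6 bears one hydrogen and a single bond to an unlabelled oxygen. That oxygen carries a formyl group, in which C8 bears one hydrogen and a double bond to the terminal oxygen O2. In the chain, N6 and C8 are linked through the unlabelled oxygen alone. At the saddle point the reacting atoms N6, C8, O2 and C9 form a ring of four atoms. C8-O2 drops to a single bond. What is new in the product is a three-membered ring of C8, N6 and the unlabelled oxygen, and a cyano group on O2. C8 is a stereocentre as drawn, bearing its hydrogen, N6, the unlabelled oxygen and O2. N6 bears its hydrogen, C8 and the unlabelled oxygen. The two barriers told here count from the minimum at the reactant end of the path; in this class one molecule passes through the saddle point; all at B3LYP-D3(BJ)/def2-SVP in the gas phase, the geometries and harmonic frequencies too. The energy that vibrations keep at absolute zero, the zero-point energy, differs between starting point and saddle point: that difference is added to the electronic barrier. This step's barrier: 83.7 kcal/mol in electronic energy, 82.5 kcal/mol with zero-point energy; the correction is -1.2 kcal/mol. The class is counted over 104 steps: their median correction is -1.8 kcal/mol, and four in five of them fall between -3.2 kcal/mol and -0.8 kcal/mol; the step told here lies inside that range. To estimate a further step of this class, take 1.8 kcal/mol off its electronic barrier and expect to be within 1.4 kcal/mol, as for at least four in five counted steps. On this step the rule predicts 81.9 kcal/mol, the calculation finds 82.5 kcal/mol, 0.6 kcal/mol away, inside the margin.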